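How do the atoms of this imidate rearrange into the amide, and how high is the barrier of that step?

Let us start with the groups around the reacting atoms, and the drawing gives them all: `Clc1cccc([C@@H:5]([CH:3]=[CH2:4])[O:8][C:7](C(Cl)(Cl)Cl)=[NH:9])c1>>Clc1cccc(/[CH:5]=[CH:3]/[CH2:4][NH:9][C:7](C(Cl)(Cl)Cl)=[O:8])c1`. The step drawn here, read from left to right, is a [3,3]-sigmatropic rearrangement of an allylic imidate to an amide (the Overman type).

Take the reactant slowly. C5 is the carbon that carries the oxygen O8. It also bears one hydrogen, a benzene ring with a chlorine atom in the meta position, and the vinyl group made of C3 and C4, with C4 as its methylene end. As drawn, C5 is a stereocentre. O8 is joined to C7, and C7 bears a trichloromethyl group and a double bond to the nitrogen N9, which carries one hydrogen. The reacting atoms therefore make a chain that runs from C4 through C3, C5, O8 and C7 to N9, and its two ends are C4 and N9.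

Now the bonds. N9-C4 forms, joining the two ends of the chain. O8-C5 breaks, at the centre of the chain. The other four bonds change their order: C7-O8 rises to a double bond, N9-C7 drops to a single bond, C5-C3 rises to a double bond and C3-C4 drops to a single bond. At the saddle point these six reacting atoms form a ring, a chair. The trichloromethyl group stays on C7 and the chlorinated benzene ring stays on C5.

What is new in the product `[O:8]=[C:7]([NH:9][CH2:4]/[CH:3]=[CH:5]/c1cccc(Cl)c1)C(Cl)(Cl)Cl` is the amide at N9 and C7, with C4 now a methylene group on N9, and the double bond between C5 and C3, drawn trans. C5 is no longer a stereocentre.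

Barriers from the reactant at its lowest located minimum, in electronic energy, in the gas phase, on geometries optimised at B3LYP-D3(BJ)/def2-SVP.

Between B3LYP/def2-SVP and B3LYP-D3(BJ)/def2-SVP this step's barrier moves by -2.4 kcal/mol: from 28.3 kcal/mol to 25.9 kcal/mol. The 122 steps of its class computed alike show -3.3 kcal/mol in the median for that change, eight of ten between -5.6 kcal/mol and -2.0 kcal/mol: this step lies inside that span. A next step of this class computed alike: its barrier at B3LYP/def2-SVP plus the class's median, give or take 2.3 kcal/mol, is what to expect at B3LYP-D3(BJ)/def2-SVP: it held in eight of ten or more of these steps. On this step itself 28.3 kcal/mol with the median added gives 25.0 kcal/mol, 0.9 kcal/mol from the 25.9 kcal/mol at B3LYP-D3(BJ)/def2-SVP: within that allowance; taken as it is, the barrier at B3LYP/def2-SVP misses that at B3LYP-D3(BJ)/def2-SVP by 2.4 kcal/mol; this step is one of the 122 steps counted. On the same geometries the more reliable ωB97M-V/def2-TZVP gives this step a barrier of 33.4 kcal/mol.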